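How high is the barrier for `CC(=O)/[CH:4]=[N+:7](\C)[CH2-:2].CN(C)[CH:1]=[CH2:9]>>CC(=O)[C@@H:4]1[N:7](C)[CH2:2][CH2:9][C@H:1]1N(C)C`, and what does its transition state look like?

The forecaster's first thought was that the acetyl group on C4 would pull electron density out of that end of the ylide. As drawn, from left to right, this step is a 1,3-dipolar cycloaddition of an azomethine ylide to an alkene. Partner A is `[CH2-:2]/[N+:7](C)=[CH:4]/C(C)=O`, which bears C2, C4 and N7, and partner B is `[CH2:9]=[CH:1]N(C)C`, which bears C1 and C9.

Let us read the drawing slowly. C4 bears the acetyl group, C1 bears the dimethylamino group, and C2 and C9 are methylene ends. Two bonds form, C4-C1 and C2-C9. The product holds a five-membered ring with one nitrogen in it.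

The forecaster concluded, probably mistakenly, that C4 would be the electrophilic end of partner A and that bare C2 would be its electron-rich end; the reverse is more likely, since the acetyl group stabilises negative charge on C4. The forecaster reasoned that the dimethylamino group on C1 would push density onto C9. On the forecaster's reading of partner A, joining C2 to C9 and C4 to C1 would then bring the two electron-rich carbons together and the two electron-poor carbons together. The forecaster judged that supposed mismatch to carry a somewhat higher barrier than the other pairing would have. Even so, the forecaster expected the strong donor and acceptor character of the partners to keep the barrier within bounds.

The forecaster turned next to the two lengths. The forecaster reasoned that two unsubstituted methylene ends with large orbital coefficients would bond sooner, which would make C2-C9 the shorter bond at the saddle point. The forecaster argued that C4-C1, with a substituent on each carbon, should lag and stay considerably longer. Both forming bonds should still be long and the partners largely intact at that point, so the forecaster expected an early transition state.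

Now to the calculation, and we shall take your questions one at a time, beginning with the height. Before any energy, one convention: here the level is ωB97X-D/def2-TZVP//B3LYP-D3(BJ)/def2-SVP in the gas phase, energies are told in electronic energy and a barrier is measured from the separated molecules, save where something else is named. The climb to the saddle point comes out as a barrier of 6.2 kcal/mol at ωB97X-D/def2-TZVP//B3LYP-D3(BJ)/def2-SVP in the gas phase, in electronic energy, above the separated molecules. The blind forecast of 13.5 kcal/mol for the barrier in electronic energy above the separated molecules at ωB97X-D/def2-TZVP//B3LYP-D3(BJ)/def2-SVP in the gas phase turned out 7.3 kcal/mol too high. For the whole step, from the separate partners to the ring, the calculation gives a -51.7 kcal/mol reaction energy at ωB97X-D/def2-TZVP//B3LYP-D3(BJ)/def2-SVP in the gas phase, in electronic energy, between the separate, relaxed molecules of the two sides.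

What does it take to bring the two partners into shape for the encounter? Shaping them takes energy: the electronic distortion energy of partner B at B3LYP-D3(BJ)/def2-SVP in the gas phase, 5.5 kcal/mol, is smaller than that of partner A, 10.3 kcal/mol. Against that stands an electronic interaction energy of -14.7 kcal/mol between the two distorted partners at the transition state at B3LYP-D3(BJ)/def2-SVP in the gas phase.

How do the frontier orbitals of the two partners line up? Partner A has the HOMO of partner A at -5.2 eV at B3LYP-D3(BJ)/def2-SVP and the LUMO of partner A at -1.5 eV at B3LYP-D3(BJ)/def2-SVP. Partner B has the HOMO of partner B at -5.3 eV at B3LYP-D3(BJ)/def2-SVP and the LUMO of partner B at 1.1 eV at B3LYP-D3(BJ)/def2-SVP. Across the two possible pairings, the gap from the HOMO of partner A to the LUMO of partner B at B3LYP-D3(BJ)/def2-SVP, 6.3 eV, is larger than the gap from the HOMO of partner B to the LUMO of partner A at B3LYP-D3(BJ)/def2-SVP, 3.8 eV.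

Now for the two new bonds, and here it pays to look at each one on its own. The optimised structure has a C4-C1 distance of 2.74 Å at the transition state. The forecast of 2.55 Å for C4-C1 turned out 0.19 Å too short. At the other bond the saddle point shows a C2-C9 distance of 2.12 Å. The forecast of 2.18 Å for C2-C9 turned out 0.06 Å too long, which counts as a hit. The finished ring has a C4-C1 distance of 1.58 Å at the product end of the path and a C2-C9 distance of 1.55 Å.

That leaves the look of the transition state, and for this we need one more convention: by bond order is meant the Wiberg bond order in the IAO basis, by charge the IAO charge, at B3LYP-D3(BJ)/def2-SVP. The path runs in one stage, and its saddle point has a single imaginary frequency of 335i cm-1. C4-C1 makes up 10% of the stretching of the two forming bonds in the imaginary mode, and C2-C9 makes up 90% of the stretching of the two forming bonds in the imaginary mode. On the partners as wholes, partner A has taken up 0.11 e of charge at the transition state, and partner B has given up 0.11 e of charge at the transition state. The saddle point carries a bond order of 0.16 for C4-C1 at the transition state and a bond order of 0.42 for C2-C9. As for the sequence, along the path C4-C1 lags behind C2-C9. Measured against the product, C4-C1 has covered 16% of the way to its product bond order at the transition state, and C2-C9 has covered 41% of the way to its product bond order. On average the two forming bonds stand at 29% of their change in bond order. On where the saddle point stands along the path, the blind forecast that the transition state would be early holds: the saddle point is early.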